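How high a barrier separates these two partners from their new carbon-carbon bond? The reaction as drawn is `c1([C:6](n2ccnc2)=[CH2:8])cc(ccc1OCCc1ccccc1)Cl.C[C:7](C)C>>c1ncn(c1)[C:6]([CH2:8][C:7](C)(C)C)c1cc(ccc1OCCc1ccccc1)Cl`. As drawn, the step is an attack of a carbon radical on the methylene end of a vinyl arene.

Before any number, what do the structures themselves demand? C8 is the methylene carbon of the substrate, joined to C6 by a double bond. C6 carries two rings: an imidazole ring, bonded through nitrogen, and a benzene ring. That benzene ring bears a chlorine and, on the carbon next to the one holding C6, an ether oxygen with a two-carbon chain to a phenyl group. C7 is the radical carbon of the tert-butyl radical and carries three methyl groups. One bond forms, C8-C7, and C8-C6 turns into a single bond.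

Two things have to be known about the transition state: how long is the forming bond there, and how long is the double bond? The optimised structure shows C8-C7 measuring 2.32 Å at the saddle point and a C8-C6 distance of 1.35 Å at the saddle point. What are these figures to be compared with? Beside them stand a C8-C6 distance of 1.33 Å at the start of the path and a C8-C6 distance of 1.49 Å in the path's last minimum. The new bond itself shows a C8-C7 distance of 1.56 Å at the path's end.

Only now can the energy be asked about: the scale is gas-phase free energy (1 atm, 298 K, low modes after Grimme), from the complex of both partners. Behind both energies and geometries stands the neural network potential OrbMol v2. So how high is the climb? The computation returns a barrier of 6.6 kcal/mol. And where does the step finish? The balance comes out as a -22.0 kcal/mol reaction energy from start to end of the path. Just one starting arrangement and conformer of the partners was followed. The potential stands in for ωB97M-V in def2-TZVPD.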